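`CC(C)(C)Oc1cccc[c:6]1[C:5](=O)[N:8]=[N+:1]=[N-:7]`

C6-N8 has to be made, and C6-C5 and N8-N1 have to be broken, in `CC(C)(C)Oc1cccc[c:6]1[C:5](=O)[N:8]=[N+:1]=[N-:7]>>CC(C)(C)Oc1cccc[c:6]1[N:8]=[C:5]=O.[N:1]#[N:7]`.

As drawn, from left to right, this step is a Curtius rearrangement.

What is the molecule on the left? It is an acyl azide on a benzene ring. The ring carbon C6 bears the carbonyl carbon C5, and the ring atom next to C6 bears a tert-butoxy group through its oxygen. C5 has three partners: C6, a doubly bonded oxygen and N8. From C5 runs a chain of three nitrogens, N8, N1 and N7, joined by two double bonds, with a formal positive charge on N1 and a formal negative charge on N7.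

What stands on the right? Two separate molecules. One is an aryl isocyanate, in which the ring carbon C6 bears N8, N8 bears C5, and the oxygen closes the chain. The other is dinitrogen, made up of N1 and N7. Neither product carries a formal charge.

What changes at each reacting atom? C6 passes from C5 to N8. At N8, the new partner is C6 and the lost partner is N1, and C5-N8 rises to a double bond. C5 has two partners on the right, N8 and the oxygen, each doubly bonded. N1 has N7 as its one partner on the right, and N1-N7 rises to a triple bond.

Electronic energies in the gas phase are used throughout; the geometries come from B3LYP-D3(BJ)/def2-SVP and stay the same at both levels; each reaction energy is taken between the separate, relaxed molecules of the two sides. This step's reaction energy is -49.2 kcal/mol at B3LYP-D3(BJ)/def2-SVP and -58.9 kcal/mol at ωB97M-V/def2-TZVP: a shift of -9.7 kcal/mol. Among the 224 steps counted for this class, the same change of level shifts the reaction energy by -9.1 kcal/mol in the median, by -9.6 kcal/mol to -8.6 kcal/mol in eight of ten; this step, one of those counted, lies under that span. With a further step of this class in hand, take 9.1 kcal/mol off the value at B3LYP-D3(BJ)/def2-SVP, and the result estimates its reaction energy at ωB97M-V/def2-TZVP, usually to within 0.5 kcal/mol (how far the span above reaches from its median); the margin is on the shift between the two levels alone, not on how accurate either level is. For this step the rule yields -49.2 kcal/mol less 9.1 kcal/mol, that is -58.3 kcal/mol, where ωB97M-V/def2-TZVP gives -58.9 kcal/mol; the difference, 0.6 kcal/mol, is outside the margin.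

How often such an estimate holds was counted on some computed cases of the class; for further cases it may hold less often.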